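I start with what is drawn. The reactant is `CS[C:4](=[S:5])[O:3][C:7](C)(C)[CH3:2]`. C7 carries two methyl groups, the oxygen O3 and the methyl carbon C2. O3 is tied to C4. C4 bears the doubly bonded sulfur S5 and a methylthio group. H2 sits on C2.

Now the bookkeeping. H2-S5 forms. H2-C2 breaks. C7-O3 breaks. C2-C7 rises to a double bond, and so does O3-C4. C4-S5 drops to a single bond. The reacting atoms C2, C7, O3, C4, S5 and H2 close a ring of six atoms at the transition state. Out come `CSC(=O)S` and `C=C(C)C`.

How high is the climb? The forecaster reasoned that positive character would build up on C7 as the bond to oxygen stretches. It thought that the two methyl groups on C7 would steady that character. It reasoned that the sulfur lone pair should reach the hydrogen with ease inside the ring. The methylthio group was expected to help by donating into the forming carbonyl. The forecaster held that the cost should still be felt, since a bond to hydrogen and a bond to oxygen would both break in the same step.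

And the reaction energy? The forecaster argued that the strong bonds given up would be traded for a weaker bond from sulfur to hydrogen plus a new pi bond. It reasoned that the change from thiocarbonyl to carbonyl should win back much of the deficit. It expected the balance to be close to even, leaning to the costly side.

I need a convention for the energies: barriers are counted from the reactant at its lowest located minimum; unless something else is named they are given in electronic energy, in the gas phase, at ωB97M-V/def2-TZVP//B3LYP-D3(BJ)/def2-SVP. The calculation gives a barrier of 35.5 kcal/mol in electronic energy above the reactant at its lowest located minimum at ωB97M-V/def2-TZVP//B3LYP-D3(BJ)/def2-SVP in the gas phase. On the height: the blind forecast of 30.0 kcal/mol for the barrier in electronic energy above the reactant at its lowest located minimum at ωB97M-V/def2-TZVP//B3LYP-D3(BJ)/def2-SVP in the gas phase came out 5.5 kcal/mol too low. For the two sides the calculation gives a reaction energy of 12.9 kcal/mol in electronic energy between the separate, relaxed molecules of the two sides at ωB97M-V/def2-TZVP//B3LYP-D3(BJ)/def2-SVP in the gas phase. On that balance: the blind forecast of 4.0 kcal/mol for the reaction energy in electronic energy between the separate, relaxed molecules of the two sides at ωB97M-V/def2-TZVP//B3LYP-D3(BJ)/def2-SVP in the gas phase came out 8.9 kcal/mol too low.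

Now I keep the geometry and change the level. In the calculation, the same saddle point gives a barrier in electronic energy above the reactant at its lowest located minimum in the gas phase of 29.7 kcal/mol at B3LYP-D3(BJ)/def2-SVP, 39.0 kcal/mol at M06-2X/def2-SVP, 32.2 kcal/mol at PBE0-D3(BJ)/def2-SVP, 30.7 kcal/mol at PBE0-D3(BJ)/def2-TZVP and 35.5 kcal/mol at ωB97M-V/def2-TZVP. I take the shifts one by one. Going from B3LYP-D3(BJ)/def2-SVP to M06-2X/def2-SVP//B3LYP-D3(BJ)/def2-SVP, in electronic energy in the gas phase, raises the barrier by 9.4 kcal/mol. Going from B3LYP-D3(BJ)/def2-SVP to PBE0-D3(BJ)/def2-SVP//B3LYP-D3(BJ)/def2-SVP, in electronic energy in the gas phase, raises the barrier by 2.6 kcal/mol. Going from B3LYP-D3(BJ)/def2-SVP to PBE0-D3(BJ)/def2-TZVP//B3LYP-D3(BJ)/def2-SVP, in electronic energy in the gas phase, raises the barrier by 1.1 kcal/mol.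

The medium comes at the end. Going from the gas phase to a conductor-like polarizable continuum model of toluene at B3LYP-D3(BJ)/def2-SVP, in electronic energy, lowers the barrier by 2.2 kcal/mol. Going from the gas phase to a conductor-like polarizable continuum model of acetonitrile at B3LYP-D3(BJ)/def2-SVP, in electronic energy, lowers the barrier by 4.2 kcal/mol.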